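`C[CH2:3][OH:9].COc1ccccc1[C:4](C(F)F)=[O:5]>>C[CH:3]=[O:9].COc1ccccc1[C@H:4](C(F)F)[OH:5]`

`C[CH2:3][OH:9].FC(F)[C:4](c1ccco1)=[O:5]>>C[CH:3]=[O:9].FC(F)[C@H:4](c1ccco1)[OH:5]`

The two reactions drawn here belong to one class: read from left to right, each is an uncatalysed transfer of two hydrogens from an alcohol to a carbonyl group.

One group is exchanged between the two reactions: the ketone carbon C4 bears a 2-methoxyphenyl group in the 2-methoxyphenyl member and a 2-furyl group in the 2-furyl member. This group stands directly on C4, an atom at which a new bond forms. The 2-methoxyphenyl group is a six-membered benzene ring with a methoxy group on the ring carbon next to the one joined to C4. The 2-furyl group is a five-membered ring holding one oxygen, joined to C4 through the ring carbon next to that oxygen. The rest of the ketone is common to both members: C4 also carries a difluoromethyl group and is double-bonded to O5. The other reactant in both is ethanol, whose carbon C3 bears a methyl group, the hydrogen H3 and the oxygen O9, and O9 bears the hydrogen H9. In both members H3-C4 forms and H9-O5 forms. H3-C3 breaks and O9-H9 breaks. C3-O9 rises to a double bond and C4-O5 drops to a single bond. The products are acetaldehyde, common to both members, and a secondary alcohol in which C4 bears the former H3, the hydroxyl oxygen O5, the difluoromethyl group and the ring group of its member; as drawn, C4 is a stereocentre.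

Both levels are asked on one set of geometries, optimised at B3LYP-D3(BJ)/def2-SVP; no lower barrier is named where the two lie within 1.0 kcal/mol; every barrier below is an electronic energy in the gas phase; a barrier means, for both members, the height above the separated molecules.

At B3LYP-D3(BJ)/def2-SVP the calculation gives 15.9 kcal/mol for the 2-methoxyphenyl member and 19.9 kcal/mol for the 2-furyl member; the gap is 4.0 kcal/mol, and the lower barrier is the 2-methoxyphenyl member's.

At ωB97M-V/def2-TZVP one finds a barrier of 24.6 kcal/mol for the 2-methoxyphenyl member and of 28.5 kcal/mol for the 2-furyl member; between the two lies a gap of 3.9 kcal/mol, the 2-methoxyphenyl member being the lower.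

The change from B3LYP-D3(BJ)/def2-SVP to ωB97M-V/def2-TZVP moves the 2-methoxyphenyl member's barrier by +8.7 kcal/mol and the 2-furyl member's by +8.6 kcal/mol; taken as the 2-furyl member's barrier less the 2-methoxyphenyl member's, the gap is +4.0 kcal/mol at B3LYP-D3(BJ)/def2-SVP and +3.9 kcal/mol at ωB97M-V/def2-TZVP, a move of 0.1 kcal/mol.

For the 250 pairs counted in this class, which 226 reactions make up, a barrier's move has a median size of 9.1 kcal/mol, a gap's move one of 0.4 kcal/mol, and eight of ten gaps move by no more than 0.8 kcal/mol; the order that is called at B3LYP-D3(BJ)/def2-SVP, in 136 pairs, stands at ωB97M-V/def2-TZVP in 101, is turned round in none and is too close to call in 35; this pair is one of those counted.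

Turning to a further pair of the class, take the gap at B3LYP-D3(BJ)/def2-SVP as the estimate of the gap at ωB97M-V/def2-TZVP, usually to within 0.8 kcal/mol; the barriers themselves move at least twice as far: 9.1 kcal/mol in the median against 0.4 kcal/mol; the 0.8 kcal/mol comes from the spread of the gaps' moves and holds nothing of the error of either level.

This pair's own move of the gap, 0.1 kcal/mol, lies within the 0.8 kcal/mol of eight in ten; the order of the two holds, with the 2-methoxyphenyl member the lower at B3LYP-D3(BJ)/def2-SVP as at ωB97M-V/def2-TZVP.

How often such an estimate holds was counted on some computed cases of the class; for further cases it may hold less often.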